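`C[C:1]#[N+:9][C-:3](c1ccccc1Cl)[CH:10]=[C:8](C)[CH3:4]>>C/[CH:1]=[N:9]/[C:3](c1ccccc1Cl)=[CH:10]\[C:8](C)=[CH2:4]`

`C[C:1]#[N+:9][C-:3](c1ccco1)[CH:10]=[C:8](C)[CH3:4]>>C/[CH:1]=[N:9]/[C:3](c1ccco1)=[CH:10]\[C:8](C)=[CH2:4]`

Read from left to right, both reactions drawn here are of one class: each is a [1,6] shift of hydrogen from a methyl group, cis to the dipole on the far carbon of the vinyl group, to the nitrile carbon of a C-vinyl nitrile ylide, giving a 2-azatriene.

What stays the same in the 2-chlorophenyl member and the 2-furyl member is the whole reacting chain. At one end sits C1, the nitrile carbon, which carries a methyl group and is joined to N9. N9 bears the formal plus charge and is joined to C3, which bears the formal minus charge. From C3 the chain runs on to C10, a vinyl carbon with one hydrogen, double-bonded to C8. C8 carries two methyl groups, and one of them is C4, the carbon that holds H4.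

In both reactions, H4-C1 forms and H4-C4 breaks: the hydrogen passes from the methyl carbon C4 to the nitrile carbon C1. The double bonds of the chain shift with it. C4-C8 rises to a double bond, C8-C10 drops to a single bond, and C10-C3 rises to a double bond.

The one group that changes sits on C3. In the 2-chlorophenyl member it is a six-membered benzene ring with chlorine on the ring carbon next to the point of attachment. In the 2-furyl member it is a five-membered furan ring, attached through the ring carbon next to the oxygen. C3 is one end of C10-C3 and lies two bonds from C1, by way of N9.

Each product is a neutral open chain with three double bonds: C1 to N9, C3 to C10 and C8 to C4. The ring on C3 comes through intact.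

One set of geometries, from B3LYP-D3(BJ)/def2-SVP, serves both levels; the two barriers have the same kind of zero: the reactant at its lowest located minimum; electronic energy and the gas phase apply to every barrier here; a gap is called only where it is larger than 1.0 kcal/mol.

At B3LYP-D3(BJ)/def2-SVP the calculation gives 12.3 kcal/mol for the 2-chlorophenyl member and 11.2 kcal/mol for the 2-furyl member, a gap of 1.1 kcal/mol with the 2-furyl member as the lower.

At B3LYP-D3(BJ)/def2-TZVP, the 2-chlorophenyl member has a barrier of 13.4 kcal/mol and the 2-furyl member one of 12.4 kcal/mol, a gap of 1.0 kcal/mol: too close to call.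

Between B3LYP-D3(BJ)/def2-SVP and B3LYP-D3(BJ)/def2-TZVP the two barriers move by +1.1 kcal/mol (the 2-chlorophenyl member) and +1.2 kcal/mol (the 2-furyl member); with its sign, as the 2-furyl member's barrier less the 2-chlorophenyl member's, the gap reads -1.1 kcal/mol and then -1.0 kcal/mol: a move of 0.1 kcal/mol.

Taking the counted pairs of the class together, 123 pairs of 113 reactions, the sizes of the moves have these medians: 1.3 kcal/mol for a barrier, 0.3 kcal/mol for a gap; for eight of ten gaps the move is 0.6 kcal/mol or less; of the 40 pairs with a called gap at B3LYP-D3(BJ)/def2-SVP the order is the same at B3LYP-D3(BJ)/def2-TZVP for 31, the other way round for none and too close to call for 9; the class's count takes in this pair too.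

Turning to a further pair of the class, the gap at B3LYP-D3(BJ)/def2-TZVP is usually found within 0.6 kcal/mol of the gap at B3LYP-D3(BJ)/def2-SVP; against a gap's 0.3 kcal/mol, a barrier's own median move is 1.3 kcal/mol: twice as much or more; these numbers are on the change of level alone, not on how true either level is.

For this pair the gap's move is 0.1 kcal/mol: within the 0.6 kcal/mol that covers eight cases of ten; the pair's order, called at B3LYP-D3(BJ)/def2-SVP, comes too close to call at B3LYP-D3(BJ)/def2-TZVP.

How often such an estimate holds was counted on some computed cases of the class; for further cases it may hold less often.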